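Look at the bonds that have to change in `CCC[C:3]#[N+:6][S-:7].CS[C:5](C)=[CH2:2]>>CCC[C:3]1=[N:6][S:7][CH2:2][C@@:5]1(C)SC`: C3-C5 and S7-C2 are the two that form. C5-C2 drops to a single bond. C3-N6, drawn triple on the left, is drawn double on the right. The product carries a five-membered ring, and the propyl group stays on C3.

As drawn, from left to right, this step is a 1,3-dipolar cycloaddition of a nitrile sulfide to an alkene.

Now, how high is the barrier of this step? Which kind of energy do you quote, and from which zero do you count? One saddle point can carry several numbers, all correct, so let us take them one at a time.

To start on common ground, energies are given in electronic energy at ωB97M-V/def2-TZVP//B3LYP-D3(BJ)/def2-SVP in the gas phase, unless something else is named, and a barrier is counted from the separated molecules. This step has a barrier in electronic energy above the separated molecules at ωB97M-V/def2-TZVP//B3LYP-D3(BJ)/def2-SVP in the gas phase that comes to 10.5 kcal/mol.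

What happens when you include zero-point energy? You now have a barrier in electronic energy with zero-point energy above the separated molecules at ωB97M-V/def2-TZVP//B3LYP-D3(BJ)/def2-SVP in the gas phase that comes to 11.3 kcal/mol. And enthalpy? The calculation gives a barrier in enthalpy above the separated molecules at ωB97M-V/def2-TZVP//B3LYP-D3(BJ)/def2-SVP in the gas phase that comes to 10.9 kcal/mol.

What about free energy? Going from electronic energy to free energy (harmonic, 1 atm) at B3LYP-D3(BJ)/def2-SVP in the gas phase raises the barrier, counted from the separated molecules, by 13.8 kcal/mol. For the barrier you are quoting, that kind of energy gives a barrier in free energy (harmonic, 1 atm) above the separated molecules at ωB97M-V/def2-TZVP//B3LYP-D3(BJ)/def2-SVP in the gas phase that comes to 24.2 kcal/mol.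

The treatment after Grimme gives each vibration an entropy between that of a harmonic oscillator and that of a free rotor, the softer the vibration the closer to the rotor, while zero-point energy and enthalpy stay harmonic. With this treatment you arrive at a barrier in free energy (low modes after Grimme, 1 atm) above the separated molecules at ωB97M-V/def2-TZVP//B3LYP-D3(BJ)/def2-SVP in the gas phase that comes to 24.9 kcal/mol.

Now the standard state. The harmonic route arrives at a barrier in free energy (harmonic, 1 M) above the separated molecules at ωB97M-V/def2-TZVP//B3LYP-D3(BJ)/def2-SVP in the gas phase that comes to 22.4 kcal/mol. The route after Grimme arrives at a barrier in free energy (low modes after Grimme, 1 M) above the separated molecules at ωB97M-V/def2-TZVP//B3LYP-D3(BJ)/def2-SVP in the gas phase that comes to 23.0 kcal/mol.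

So far you have counted from the separated molecules. Where else can the count begin? The two partners also form a complex, and that minimum offers a second zero. Taken from there, the step has a barrier in electronic energy above the complex of the two partners at ωB97M-V/def2-TZVP//B3LYP-D3(BJ)/def2-SVP in the gas phase that comes to 18.6 kcal/mol. With the low modes treated after Grimme, the same saddle point carries a barrier in free energy (low modes after Grimme, 1 atm) above the complex of the two partners at ωB97M-V/def2-TZVP//B3LYP-D3(BJ)/def2-SVP in the gas phase that comes to 19.4 kcal/mol.

How far apart do the two zeros lie? Counted from the complex of the two partners the barrier in electronic energy at B3LYP-D3(BJ)/def2-SVP in the gas phase is 10.7 kcal/mol higher than counted from the separated molecules. Keep basis-set superposition in mind: with a double-zeta basis, partners that sit close use each other's basis functions, so the complex and the saddle point both come out a few kcal/mol too low relative to the separated molecules.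

And where does the step lead? The step has a reaction energy in electronic energy between the minima at the two ends of the path at B3LYP-D3(BJ)/def2-SVP in the gas phase that comes to -30.6 kcal/mol. It also has a reaction energy in electronic energy between the minima at the two ends of the path at ωB97M-V/def2-TZVP//B3LYP-D3(BJ)/def2-SVP in the gas phase that comes to -39.5 kcal/mol.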